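Drawn as `COC(=O)[N-:9]/[N+:3](C)=[N:6]/C.C[CH:8]=[CH2:4]>>COC(=O)[N:9]1[N:3](C)[N:6](C)[C@H:8](C)[CH2:4]1`, the step starts from a chain of three nitrogens. N9 carries the ester group and a formal negative charge, N3 carries a methyl group and a formal positive charge, and N6 carries a methyl group and a double bond to N3. On the alkene, C8 bears a methyl group and C4 is a methylene end. As drawn, from left to right, this step is a 1,3-dipolar cycloaddition of an azimine to an alkene. The new bonds are N6-C8 and N9-C4, formed in the same step. The product is a five-membered ring of three nitrogens in a row and two carbons. The saddle point in question has the endo shape, with methyl as the reference group.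

From the structures alone, the forecaster judged the dipole to be high in energy and reactive. The forecaster expected the unactivated alkene to hold the barrier up. On the reaction energy, the forecaster reasoned that two new carbon-nitrogen sigma bonds and the quenching of the charge separation would drive the gain. It reasoned that three adjacent nitrogen lone pairs and two weak nitrogen-nitrogen single bonds in the ring would limit that gain.

What follows is electronic energy at ωB97M-V/def2-TZVP on geometries from B3LYP-D3(BJ)/def2-SVP in the gas phase wherever nothing else is named, with each barrier counted from the separated molecules. The calculation finds a 14.2 kcal/mol barrier in electronic energy above the separated molecules at ωB97M-V/def2-TZVP//B3LYP-D3(BJ)/def2-SVP in the gas phase. As to the height of this climb, the blind forecast of 16.0 kcal/mol for the barrier in electronic energy above the separated molecules at ωB97M-V/def2-TZVP//B3LYP-D3(BJ)/def2-SVP in the gas phase came out 1.8 kcal/mol too high, which counts as a hit.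

Zero-point energy is the vibrational energy that a molecule keeps even at absolute zero. With that term included, the step has a 16.0 kcal/mol barrier in electronic energy with zero-point energy above the separated molecules at ωB97M-V/def2-TZVP//B3LYP-D3(BJ)/def2-SVP in the gas phase. Enthalpy comes next, with a 15.1 kcal/mol barrier in enthalpy above the separated molecules at ωB97M-V/def2-TZVP//B3LYP-D3(BJ)/def2-SVP in the gas phase. Free energy follows, with a 29.1 kcal/mol barrier in free energy (harmonic, 1 atm) above the separated molecules at ωB97M-V/def2-TZVP//B3LYP-D3(BJ)/def2-SVP in the gas phase. The standard state is the next choice, and it brings a 27.2 kcal/mol barrier in free energy (harmonic, 1 M) above the separated molecules at ωB97M-V/def2-TZVP//B3LYP-D3(BJ)/def2-SVP in the gas phase. The treatment of the low modes is the remaining choice, and the calculation has a 27.3 kcal/mol barrier in free energy (low modes after Grimme, 1 M) above the separated molecules at ωB97M-V/def2-TZVP//B3LYP-D3(BJ)/def2-SVP in the gas phase.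

The level of theory is the next thing to vary. With the saddle point and the minima on both sides kept as optimised at B3LYP-D3(BJ)/def2-SVP, the barrier in electronic energy above the separated molecules in the gas phase comes to 6.7 kcal/mol at B3LYP-D3(BJ)/def2-SVP, 12.5 kcal/mol at B3LYP-D3(BJ)/def2-TZVP, 9.1 kcal/mol at M06-2X/6-31G(d), 12.5 kcal/mol at ωB97X-D/6-311+G(d,p) and 14.2 kcal/mol at ωB97M-V/def2-TZVP. Against the geometry's own level, going from B3LYP-D3(BJ)/def2-SVP to B3LYP-D3(BJ)/def2-TZVP//B3LYP-D3(BJ)/def2-SVP, in electronic energy in the gas phase, raises the barrier, counted from the separated molecules, by 5.8 kcal/mol.

Where the step leads is the remaining question. This path has a reaction energy of -33.4 kcal/mol in electronic energy between the minima at the two ends of the path at ωB97M-V/def2-TZVP//B3LYP-D3(BJ)/def2-SVP in the gas phase. The two sides show a reaction energy of -49.1 kcal/mol in electronic energy between the separate, relaxed molecules of the two sides at ωB97M-V/def2-TZVP//B3LYP-D3(BJ)/def2-SVP in the gas phase. The blind forecast of -33.0 kcal/mol for the reaction energy in electronic energy between the separate, relaxed molecules of the two sides at ωB97M-V/def2-TZVP//B3LYP-D3(BJ)/def2-SVP in the gas phase came out 16.1 kcal/mol too high.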